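Student: What happens, bond by bond, when the two molecules of `C[C:9]#[N+:3][S-:7].CCC[C:8]#[N:2]>>CCC[c:8]1[s:7][n:3][c:9](C)[n:2]1` react?

Tutor: Two bonds have to be made, C9-N2 and S7-C8, and the drawing has none that breaks outright. Let us read the structures slowly. On the left stands `C[C:9]#[N+:3][S-:7]`. Its chain runs from the carbon C9, which bears the methyl group, through N3 to S7, with a triple bond C9-N3, a formal positive charge on N3 and a formal negative charge on S7. The other molecule on the left is `CCC[C:8]#[N:2]`, where C8 carries the propyl group and a triple bond joins it to N2. So the ends of the chain each take one atom of the cyano group: C9 takes N2, and S7 takes C8. On the right stands `CCC[c:8]1[s:7][n:3][c:9](C)[n:2]1`. The product is a ring of five atoms. Going round it we meet S7, N3, C9, N2 and C8, and C9-N3 and N2-C8 are now ring bonds.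

The step drawn here, read from left to right, is a 1,3-dipolar cycloaddition of a nitrile sulfide to a cyano group.

What the drawing leaves open is how the energy and the bond lengths run along the path, and that has to come from the calculation. Two conventions help from here on. The setting, unless another is named: electronic energy, B3LYP-D3(BJ)/def2-SVP, the gas phase, with a barrier measured from the complex of the two partners. By bond order is meant the Wiberg bond order in the IAO basis, by charge the IAO charge.

With those in hand, follow the atoms of the two new bonds along the path. Keep your eye on the pairs C9 and N2, S7 and C8, on the climb: once 24% of the stretch of the path in which the bonds change lies behind, the electronic energy at B3LYP-D3(BJ)/def2-SVP in the gas phase has come to 15.1 kcal/mol above the complex of the two partners; C9-N2 measures 2.15 Å (bond order 0.21), S7-C8 measures 2.68 Å (0.20).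

Where does the transition state lie? The transition state comes at 31% of the stretch of the path in which the bonds change. How far have the two forming bonds changed at that saddle point? The two forming bonds have made 23% of their change in bond order at the transition state, on average: by that measure (under 40% early, over 60% late) it is early; where it lies on the way, in per cent of the stretch, is another measure. How high does the transition state stand? In the calculation it has a barrier of 15.6 kcal/mol at B3LYP-D3(BJ)/def2-SVP in the gas phase, in electronic energy, above the complex of the two partners. Beside it stands a barrier of 16.9 kcal/mol at ωB97M-V/def2-TZVP//B3LYP-D3(BJ)/def2-SVP in the gas phase, in electronic energy, above the complex of the two partners. The path runs in one stage.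

Now return to the same pairs, C9 with N2 and S7 with C8: once 98% of the stretch of the path in which the bonds change lies behind, the electronic energy at B3LYP-D3(BJ)/def2-SVP in the gas phase has come to 31.3 kcal/mol below the complex of the two partners; C9-N2 measures 1.40 Å (bond order 1.18), S7-C8 measures 1.85 Å (1.08).

In the calculation, from the point at 98% of that stretch the energy has 7.4 kcal/mol yet to fall to the minimum at the product end of the path. The step has a reaction energy of -38.7 kcal/mol at B3LYP-D3(BJ)/def2-SVP in the gas phase, in electronic energy, between the minima at the two ends of the path.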